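`Fc1ccc([N:5]=[N+:6]=[N-:3])cc1.C[C:4]([N+](=O)[O-])=[CH2:7]`

The ring of atoms in which the bonds change has five members, N3, N6, N5, C7 and C4, and the step as drawn runs `Fc1ccc([N:5]=[N+:6]=[N-:3])cc1.C[C:4]([N+](=O)[O-])=[CH2:7]>>C[C@@:4]1([N+](=O)[O-])[N:3]=[N:6][N:5](c2ccc(F)cc2)[CH2:7]1`. One molecule is an aryl azide: a chain of three nitrogens, with N5 on a benzene ring, N6 in the middle carrying the formal positive charge, and N3 at the free end carrying the formal negative charge. The benzene ring has a fluorine para to N5. The other molecule is a nitroalkene with a carbon-carbon double bond between C4 and C7. C4 carries a methyl group and a nitro group, and C7 is a methylene end with two hydrogens. Two bonds form and none breaks. N5-C7 forms, tying the aryl-bearing nitrogen to the methylene end, and N3-C4 forms, tying the free end of the azide to the carbon with the methyl and nitro groups. In the same step C7-C4 drops to a single bond and N5-N6 drops to a single bond. The new ring in the product holds three nitrogens in a row and two carbons: N5 now has three single bonds, to the aryl ring, N6 and C7, the formal charges on N6 and N3 are gone, C7 is a ring methylene, and C4 is a stereocentre.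

A card (the numbers of one class's reactions, counted together) of this reaction's class rests on 35 reactions that we have computed ourselves; each is, as drawn, a 1,3-dipolar cycloaddition of an azide to an alkene; without exception they pair an azide with 1,1-dicyanoethene or a 1,1-disubstituted alkene; for each the path counted is the one that bonds the substituted carbon of the alkene to the terminal nitrogen of the azide. All energies here are electronic, at ωB97M-V/def2-TZVP//B3LYP-D3(BJ)/def2-SVP in the gas phase, and a barrier is measured from the separated molecules. Half of the card's barriers lie under 17.1 kcal/mol, half over it; the middle eight tenths reach from 15.1 kcal/mol to 22.0 kcal/mol. The card's test on itself: each member is left out in turn and given the median of the others; the mean absolute error is 2.6 kcal/mol, and 51% of the estimates lie within two kcal/mol. The card's estimate for this reaction, made without it, comes to 17.1 kcal/mol. Computed, this reaction's barrier comes to 16.2 kcal/mol. Held against the range that eight in ten of the card's barriers fill, this barrier lies inside it. The estimate is 0.9 kcal/mol too high; this miss is smaller than the card's mean error, 2.6 kcal/mol. At the saddle point, for N5-C7 eight of ten of the card's reactions have 1.92 Å to 2.16 Å, the card estimates 2.04 Å, and the calculation gives 2.04 Å; for N3-C4 eight of ten of the card's reactions have 2.17 Å to 2.38 Å, the card estimates 2.27 Å, and the calculation gives 2.20 Å. Of the two forming bonds, estimate and calculation have the same one as the longer: N3-C4.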